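`FC(F)(F)[C@H:5]1[CH:4]=[N:6][CH2:2]1`

C5-C2 is the one bond that has to break in this reaction, and no bond forms between atoms that were unconnected; the other changes are changes of order along the chain that remains: C5-C4 rises to a double bond, N6-C2 rises to a double bond, and C4-N6 drops to a single bond. The whole reaction, with its labels, is `FC(F)(F)[C@H:5]1[CH:4]=[N:6][CH2:2]1>>FC(F)(F)/[CH:5]=[CH:4]/[N:6]=[CH2:2]`.

The reactant, `FC(F)(F)[C@H]1C=NC1`, is a neutral cyclic imine, and its ring has four atoms: three carbons and one nitrogen. In the labelled form, `FC(F)(F)[C@H:5]1[CH:4]=[N:6][CH2:2]1`, C4 carries one hydrogen and is the carbon of the imine double bond to N6. N6 carries no substituent and no hydrogen, and on its other side it is joined to C2, a methylene carbon with two hydrogens. C2 is joined to C5, and C5 is in turn joined to C4. C5 carries a trifluoromethyl group and one hydrogen, and it is a stereocentre, drawn with a defined configuration. The trifluoromethyl group therefore stands on a reacting atom, with C4 and C2 as the ring neighbours of that atom.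

The product, `[CH2:2]=[N:6]/[CH:4]=[CH:5]/C(F)(F)F`, has no ring; it is an open chain running C5, C4, N6, C2, and its labelled form is `FC(F)(F)/[CH:5]=[CH:4]/[N:6]=[CH2:2]`. C2 is a terminal methylene group, double-bonded to N6. C4 and C5 share the carbon-carbon double bond, drawn in the (E) form: the trifluoromethyl group on C5 and N6 on C4 stand on opposite sides of it. C5 keeps the trifluoromethyl group and its hydrogen, C4 keeps its hydrogen, and C2 keeps its two hydrogens. The stereocentre of the reactant is gone, and the product's stereogenic unit is that double bond. Reactant and product are neutral isomers.

A card of this reaction's class is counted over 34 reactions that we have computed ourselves, each with a path that joins its two ends; each is, as drawn, a four-electron ring opening of a 1-azetine; all of them are computed here along the path that forms the new stereogenic double bond in the (E) form, and start from a 2-phenyl-1-azetine with a group at position 4 or a 1-azetine with a group at position 3. A barrier counts from the minimum at the reactant end of the path; all energies are electronic, at ωB97M-V/def2-TZVP//B3LYP-D3(BJ)/def2-SVP in the gas phase. The card's median barrier is 33.6 kcal/mol, and eight of ten of its barriers lie between 27.8 kcal/mol and 36.4 kcal/mol. As an estimate for a member left out, the median of the others has a mean absolute error of 2.9 kcal/mol; for 41% of the members it lies within two kcal/mol. This reaction's own estimate, made without it, is 33.4 kcal/mol. Its calculated barrier is 37.3 kcal/mol. Among the card's barriers this one lies over the upper end of the span that holds eight of ten. The estimate is 3.9 kcal/mol too low; this miss is larger than the card's mean error, 2.9 kcal/mol. At the saddle point, for C5-C2 the card's middle eight tenths run from 2.08 Å to 2.12 Å, the card's estimate is 2.10 Å, the calculated length 2.11 Å. The saddle point is central, judged by how far the bond changes have come.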